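How high is the barrier for the step `C[C:1]1(C)[N:9]=[N:6][C:8](C[N+](=O)[O-])(C[N+](=O)[O-])[S:5]1>>C[C:1](C)=[S+:5][C-:8](C[N+](=O)[O-])C[N+](=O)[O-].[N:9]#[N:6]`, and what does its transition state look like?

The forecaster reasoned that a very stable diatomic gas leaves this ring, so the driving force should be large. It reasoned that a strongly exergonic fragmentation should pass through a transition state close to the reactant. The forecaster concluded that the transition state would be early, with both breaking bonds only moderately stretched.

Let us read the drawing together before we follow that thought further. The ring has five atoms: C1, N9, N6, C8 and S5. C1 carries two methyl groups, and C8 carries two nitromethyl groups. Each nitro group is joined to C8 through a methylene carbon. S5 is bonded to both C1 and C8, and N9 and N6 are joined by a double bond. As drawn, C1-N9 and N6-C8 break, N9-N6 becomes a triple bond, and N9 and N6 leave as dinitrogen. The other product keeps C1, S5 and C8 as a chain of three atoms. In that chain C1-S5 is drawn as a double bond, with a formal positive charge on S5 and a formal negative charge on C8. The step drawn here, read from left to right, is a loss of dinitrogen from a 2,5-dihydro-1,3,4-thiadiazole to a reactive thiocarbonyl ylide, which goes on to a thiirane in the Barton-Kellogg olefination.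

The two ends of the ring differ, and the forecaster built on that. It reasoned that the two methyl groups and the neighbouring sulfur should stabilise positive character at C1. The forecaster expected C1-N9 to be the longer of the two breaking bonds at the transition state. The forecaster thought that the nitromethyl groups could stabilise negative character at C8 only inductively. N6-C8 should therefore be the less stretched bond. The forecaster thought that a ring of this kind should part with dinitrogen gently on warming. It expected the groups at both ends to lower the barrier somewhat.

Now we leave the drawing and open the calculation, one question at a time. Height comes first. What follows is free energy (low modes after Grimme, 1 M) at ωB97M-V/def2-TZVP on geometries from B3LYP-D3(BJ)/def2-SVP in the gas phase wherever nothing else is named, with each barrier counted from the reactant at its lowest located minimum. The calculation prices this climb with several methods on one set of structures. With the saddle point and the minima on both sides kept as optimised at B3LYP-D3(BJ)/def2-SVP, the barrier in free energy (low modes after Grimme, 1 M) above the reactant at its lowest located minimum in the gas phase comes to 22.4 kcal/mol at B3LYP-D3(BJ)/def2-SVP, 25.7 kcal/mol at M06-2X/def2-TZVP, 28.7 kcal/mol at ωB97X-D/6-311+G(d,p), 31.0 kcal/mol at ωB97X-D/def2-SVP and 27.7 kcal/mol at ωB97M-V/def2-TZVP. The blind forecast of 24.0 kcal/mol for the barrier in free energy (low modes after Grimme, 1 M) above the reactant at its lowest located minimum at ωB97M-V/def2-TZVP//B3LYP-D3(BJ)/def2-SVP in the gas phase was 3.7 kcal/mol too low.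

Next come the surroundings of the molecule. Going from the gas phase to the SMD (solvation model based on density) continuum model of toluene at B3LYP-D3(BJ)/def2-SVP, in electronic energy, moves the barrier, counted from the reactant at its lowest located minimum, by 0.8 kcal/mol, which counts as about the same. Going from the gas phase to the SMD (solvation model based on density) continuum model of acetonitrile at B3LYP-D3(BJ)/def2-SVP, in electronic energy, raises the barrier, counted from the reactant at its lowest located minimum, by 1.5 kcal/mol. Across the whole step, the calculation has a reaction energy of -9.7 kcal/mol in free energy (low modes after Grimme, 1 M) between the separate, relaxed molecules of the two sides at ωB97M-V/def2-TZVP//B3LYP-D3(BJ)/def2-SVP in the gas phase.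

What kind of path leads over this climb? The path has a single stage.

Now we can look at the ring as it opens. The optimised structures have C1-N9 at 1.47 Å at the reactant end of the path and C1-N9 at 1.90 Å at the transition state. The forecast of 2.15 Å for C1-N9 was 0.25 Å too long.

On the side of C8, the computed path has N6-C8 at 1.49 Å at the reactant end of the path and N6-C8 at 2.19 Å at the transition state. The forecast of 1.95 Å for N6-C8 was 0.24 Å too short.

Distances alone leave the bonding unsaid, so two further measures help here. By bond order is meant the Wiberg bond order in the IAO basis, by charge the IAO charge, at B3LYP-D3(BJ)/def2-SVP. The bond order of N6-C8 at the transition state, 0.38, is smaller than that of C1-N9, 0.49. Among the remaining bonds of the ring, the saddle point has a C1-S5 bond order of 1.11 at the transition state and an N9-N6 bond order of 2.50.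

The two carbon ends of the ring can be compared with their starting charges. For C8, the path has a charge of 0.02 e on C8 at the reactant end of the path and a charge of -0.19 e on C8 at the transition state. For C1, it has a charge of 0.05 e on C1 at the reactant end of the path and a charge of 0.00 e on C1 at the transition state.

Where on the path does all this place the saddle point? C1-N9 stands at 51% of its change in bond order, and N6-C8 stands at 61% of its change in bond order. On average the two breaking bonds stand at 56% of their change in bond order, and the calculation assigns a synchronicity of 0.91 at the transition state. The blind forecast that the transition state would be early does not hold: the saddle point is central.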